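Which bonds change along the path of `C[C:2](=[S:4])[O:5][c:7]1ccc(-c2ccoc2)cc1>>C[C:2]([S:4][c:7]1ccc(-c2ccoc2)cc1)=[O:5]`, where does its transition state lie, and how high is its barrier?

C7-S4 has to form and C7-O5 has to break. C7 is a carbon of the benzene ring, and in the reactant it is joined to O5; in the drawn product the same carbon is joined to S4. Both O5 and S4 stay on C2, the carbon that also carries the methyl group, on either side of the arrow. O5 and S4 thereby swap roles on C2: O5-C2 rises to a double bond and C2-S4 drops to a single bond. The benzene ring bears a furan ring as well, and neither that ring nor the methyl group appears among the bonds that form or break. The aryl group as a whole, benzene ring and furan ring alike, travels from O5 to S4 through C7. On both sides of the arrow, C7 keeps its two ring neighbours and C2 keeps its methyl group. As drawn, from left to right, this step is a 1,3 shift of an aryl group from oxygen to sulfur in O-aryl thiono compounds.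

Three things are open at this stage: the place of the transition state, its height above the reactant, and the balance of energy between the two ends of the path.

To follow the path, two conventions are needed. By bond order is meant the Wiberg bond order in the IAO basis, by charge the IAO charge. For the energies, unless the sentence names something else, read every energy as electronic energy at B3LYP-D3(BJ)/def2-SVP in the gas phase and every barrier as measured from the minimum at the reactant end of the path. The path runs in one stage. Where does the transition state lie? The transition state is reached at 49% of the stretch of the path in which the bonds change.

At that place the atoms to look at are C7, S4 and O5. How high is the energy there, and how long are C7-S4 and C7-O5? 49% into the stretch of the path in which the bonds change, the electronic energy at B3LYP-D3(BJ)/def2-SVP in the gas phase stands at 42.0 kcal/mol above the minimum at the reactant end of the path; C7-S4 is 2.29 Å long (bond order 0.54), C7-O5 is 1.87 Å long (0.43).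

The step faces a 42.0 kcal/mol barrier at B3LYP-D3(BJ)/def2-SVP in the gas phase, in electronic energy, above the minimum at the reactant end of the path. Beside it stands a 44.1 kcal/mol barrier at ωB97M-V/def2-TZVP//B3LYP-D3(BJ)/def2-SVP in the gas phase, in electronic energy, above the minimum at the reactant end of the path.

Taken over the two bonds C7-S4 and C7-O5, is this transition state early, central or late? At the transition state the two forming and breaking bonds stand, on average, at 54% of their change in bond order; under 40% counts as early and over 60% as late, so it is central; the per cent of the stretch measures something else, the place on the way.

The bonds to look at next are again C7-S4 and C7-O5. 96% into the stretch of the path in which the bonds change, the electronic energy at B3LYP-D3(BJ)/def2-SVP in the gas phase stands at 14.8 kcal/mol above the minimum at the reactant end of the path; C7-S4 is 1.99 Å long (bond order 0.94), C7-O5 is 2.27 Å long (0.04). The path goes on beyond the point at 96% of that stretch: the energy there is still 25.9 kcal/mol above the minimum at the product end of the path. The step has a reaction energy of -11.1 kcal/mol at B3LYP-D3(BJ)/def2-SVP in the gas phase, in electronic energy, between the minima at the two ends of the path.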